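`COC(=O)[C:7](C#N)=[N+:4]=[N-:2].COC(=O)[CH:9]=[CH2:8]`

The ring of atoms in which the bonds change has five members at the saddle point, C7, N4, N2, C9 and C8, and they come from two molecules: `COC(=O)[C:7](C#N)=[N+:4]=[N-:2].COC(=O)[CH:9]=[CH2:8]>>COC(=O)[C@@:7]1(C#N)[N:4]=[N:2][C@@H:9](C(=O)OC)[CH2:8]1`. One molecule, `COC(=O)[C:7](C#N)=[N+:4]=[N-:2]`, is a diazo compound. Its carbon C7 carries an ester group and a cyano group and stands at the head of a chain of two nitrogens: C7 is double-bonded to N4, and N4 is double-bonded to N2, with a formal plus charge on N4 and a formal minus charge on N2. The other molecule, `[CH2:8]=[CH:9]C(=O)OC`, is methyl acrylate. Its double bond C8-C9 joins a methylene end, C8, to C9, which carries one hydrogen and an ester group. The product `COC(=O)[C@H:9]1[CH2:8][C@@:7](C#N)(C(=O)OC)[N:4]=[N:2]1` shows which ends meet: C7 is bonded to C8, and N2 is bonded to C9. Going round the ring from C7 gives N4, N2, C9, C8 and back to C7, so the three atoms of the diazo chain and the two alkene carbons are all ring members. C7-C8 and N2-C9 form. C7-N4 drops to a single bond, and C8-C9 drops to a single bond. N4-N2 is drawn as a double bond on both sides of the reaction. No drawn bond breaks, no atom leaves, and no hydrogen moves: C8 keeps its two hydrogens and C9 its one. The formal charges are gone in the product, the cyano group and both ester groups pass through unchanged, and C7 now holds four neighbours: the ester carbon, the cyano carbon, N4 and C8. C7 and C9 are both stereocentres in the product as drawn. How high is the barrier to closing this ring?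

No structure was relaxed in a solvent: each number there rests on single points at the gas-phase geometries and is set against the gas phase; energies are electronic, at B3LYP-D3(BJ)/def2-SVP, the barrier counted from the complex of the two partners; 0.5 kcal/mol or less counts as about the same. For the step that closes this ring the calculation finds a barrier of 20.8 kcal/mol in the gas phase. This saddle point lies on the path that joins C7 to C8 and N2 to C9 in the same step. In the conductor-like model acetonitrile raises the barrier by 0.5 kcal/mol and toluene raises it by 0.2 kcal/mol: both count as about the same as in the gas phase. In SMD acetonitrile lowers the barrier by 0.5 kcal/mol and toluene lowers it by 0.4 kcal/mol: both count as about the same as in the gas phase. Between the conductor-like model and SMD the barrier differs most for acetonitrile: by 1.0 kcal/mol, SMD's being the lower. By charge is meant the IAO charge. The labelled atoms are C7 with its ester and cyano groups, the chain nitrogens N4 and N2, the methylene carbon C8 and the ester-bearing carbon C9: C7-C8 and N2-C9 form, while C7-N4 and C8-C9 drop to single bonds. At the transition state the labelled atoms bear 0.21 e less charge, signs aside, than at the reactant end of the path. In every 100 steps computed alike whose labelled atoms bear over 0.10 e less charge, signs aside, at the transition state, acetonitrile in the conductor-like model lowers the barrier in 31, raises it in 33 and leaves it about the same in 36: this step belongs to the 36 with about the same barrier; in SMD acetonitrile leaves this step's barrier about the same.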